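`CO[C@@:9]1(c2ccoc2)[CH:2]=[CH:8][C:4]1=O`

Start with what the drawing shows, and take nothing else on trust. The reactant holds a ring of four carbons: C9, C2, C8 and C4. C9 carries a methoxy group and a furan ring, and it bears no hydrogen. The furan ring is bound through a carbon one atom removed from its oxygen. C4, the neighbour of C9 in the ring, carries the carbonyl oxygen. C2 and C8 each bear one hydrogen and share the ring double bond. C2 is joined to C9, and C8 is joined to C4. So both reacting ends of the ring are marked: one by two groups, the other by a carbonyl oxygen.

The reaction as drawn is `CO[C@@:9]1(c2ccoc2)[CH:2]=[CH:8][C:4]1=O>>CO/[C:9](c1ccoc1)=[CH:2]/[CH:8]=[C:4]=O`.

As drawn, from left to right, this step is an electrocyclic ring opening of a cyclobutenone to a vinylketene.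

What has to change? Lay the two sides next to each other and the ring is gone: the right side is an open chain, with C9, C2, C8 and C4 in a row. Only one bond of the ring is lost. C4-C9 breaks. C2-C9 rises to a double bond, C4-C8 rises to a double bond, and C8-C2 drops to a single bond. C4 keeps its oxygen and now has double bonds on both sides. The methoxy group and the furan ring stay on C9.

How high should such a step be, with those two groups on C9? The forecaster reasoned that the lone pair of the methoxy group would push into the C4-C9 bond as it stretched. The furan ring was thought to help as well, through conjugation with the developing double bond at C9. The forecaster expected a barrier below that of the bare ring on these counts. The forecaster reasoned that the bond breaking, the shift of the double bonds and the turning of C9 and C4 would run as one motion. That motion should give a path of one stage, with a central transition state.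

These are expectations, and each one needs its number. Three things have to be known: how high the top stands, where on the path it lies, and what shape the path has. The terms of the count come before any of them.

The level is B3LYP-D3(BJ)/def2-SVP in the gas phase and the energies are given in electronic energy, unless something else is named; a barrier is counted from the minimum at the reactant end of the path. Bond orders are Wiberg bond orders in the IAO basis and charges are IAO charges.

The one bond that breaks is the bond to watch. How long is it partway up, how much of it is left, and what has the stretch cost so far? In the calculation, 52% into the stretch of the path in which the bonds change, the electronic energy at B3LYP-D3(BJ)/def2-SVP in the gas phase stands at 19.1 kcal/mol above the minimum at the reactant end of the path; C4-C9 is 2.02 Å long (bond order 0.51). And where does that bond stand in its own change? C4-C9 is half changed at 57% of the stretch of the path in which the bonds change.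

Where, then, is the top? The transition state comes at 62% of that stretch. The blind forecast that the transition state would be central holds: judged by how far the bond changes have come, the transition state is central.

How high is that top? The calculation arrives at a barrier of 21.0 kcal/mol in electronic energy above the minimum at the reactant end of the path at B3LYP-D3(BJ)/def2-SVP in the gas phase. Beside it stands a barrier of 26.1 kcal/mol in electronic energy above the minimum at the reactant end of the path at ωB97M-V/def2-TZVP//B3LYP-D3(BJ)/def2-SVP in the gas phase. On the height, the blind forecast of 23.0 kcal/mol for the barrier in electronic energy above the minimum at the reactant end of the path at B3LYP-D3(BJ)/def2-SVP in the gas phase was 2.0 kcal/mol too high, which counts as a hit.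

And the shape of the path? The blind forecast that the path would run in one stage holds: the path has a single stage.

One doubt remains: is a point beyond the top already the finished molecule? The breaking bond is again the thing to look at. 73% into the stretch of the path in which the bonds change, the electronic energy at B3LYP-D3(BJ)/def2-SVP in the gas phase stands at 19.2 kcal/mol above the minimum at the reactant end of the path; C4-C9 is 2.24 Å long (bond order 0.24). At 73% of that stretch the path is not yet at its end: the energy there lies 29.6 kcal/mol above the minimum at the product end of the path. The step has a reaction energy of -10.4 kcal/mol in electronic energy between the minima at the two ends of the path at B3LYP-D3(BJ)/def2-SVP in the gas phase.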